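What is the barrier for this step, and how long are the two changing bonds at its transition state: `C(CC[N:7](Cc1ncc2OCCOc2c1)[C@H]1CO[C@H](CCc2c3c(ccc(n3)OC)ncc2F)OC1)[CH2:8][Br:3]>>[C@H]1(OC[C@@H]([N+:7]2(CCC[CH2:8]2)Cc2ncc3c(OCCO3)c2)CO1)CCc1c(cnc2c1nc(OC)cc2)F.[Br-:3]`?

On seeing these structures, the forecaster thought that N7 should attack C8 from the back and expel bromide. The change drawn is a displacement of bromide by an amine of the same chain, which closes a ring. In the reactant, N7 bears a chain of four carbons, and the final carbon of that chain, C8, bears Br3. The product has a new ring of five atoms with a positive charge on its nitrogen, and bromide appears as an anion. Between these two pictures, N7-C8 forms and C8-Br3 breaks.

The forecaster reasoned that charge would separate between the two sides. It reasoned that this separation should make the step hard. The forecaster expected the tether to hold the nitrogen lone pair close to C8, at small cost in entropy. It also judged bromide a good leaving group that would stay electrostatically bound to the growing ammonium centre. Two features should work the other way. The forecaster argued that the groups on the nitrogen would hinder it and reduce its nucleophilicity. It assumed that a five-membered closure could not reach a linear arrangement of N7, C8 and bromine, at some cost. The forecaster concluded that these reasons would balance at one figure for the free energy barrier. The forecaster expected the carbon-bromine bond to be well stretched at the transition state. The forecaster pictured the forming N7-C8 bond as longer than its final value but substantially formed.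

Now to the calculation. The neural network potential OrbMol v2 gave energies and geometries. Gas-phase free energy (Grimme's treatment of low modes, 1 atm and 298 K) is meant, counted from the starting minimum, save where noted. The step as a whole has a reaction energy that comes to 6.9 kcal/mol between the two end minima, with the products still together as an ion pair. The climb to the saddle point comes out as a barrier of 28.8 kcal/mol. The blind guess of 23.0 kcal/mol for the barrier lies 5.8 kcal/mol under the calculated value. The path was traced from one starting conformer.

How much bonding does the saddle point hold? GFN2-xTB yielded the bond orders, of Wiberg's kind. The optimised structure shows an N7-C8 bond order of 0.36 at the transition state and a C8-Br3 bond order of 0.51.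

Next, the distances. The reactant has a C8-Br3 length of 1.95 Å at the reactant end, and the saddle point has C8-Br3 at 2.56 Å in the transition structure. The guess of 2.55 Å for C8-Br3 is 0.01 Å shorter than the calculated value.

The new bond remains. The product has an N7-C8 separation of 1.53 Å at the path's end, and the saddle point has N7-C8 measuring 1.98 Å in the transition state. The forecast of 2.05 Å for N7-C8 is 0.07 Å longer than the calculated value. The potential stands in for ωB97M-V in def2-TZVPD. The reaction energy is uphill only because nothing solvates the ions in the gas phase: in a polar solvent such a ring closure runs downhill, to the ammonium salt.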